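I begin with the drawing: `O(C(C)(C(O)=O)C)[c:5]1c(cc([cH:9][cH:1]1)SCCc1snc(-c2ccc(cc2)C(F)(F)F)n1)C.[CH3:7]>>CC(O[C:5]1C(=CC(SCCc2nc(ns2)-c2ccc(cc2)C(F)(F)F)=[CH:9][C@@H:1]1[CH3:7])C)(C(=O)O)C`. The forecaster pictured a ring giving up its aromatic character in exchange for one new carbon-carbon bond. The drawing shows an attack of a small carbon radical on a ring carbon of a six-membered aromatic ring.

I read the structures next. The reactants are the substrate and the methyl radical. The methyl carbon is C7. It attaches at C1, a ring carbon bearing a hydrogen, with C5 and C9 as its ring neighbours. C5 carries the ether oxygen. That oxygen leads to a carbon with two methyl groups and a carboxylic acid. The ring carbon next to C9 carries the sulfur, and a two-carbon chain runs from there to a five-membered ring with one sulfur and two nitrogens. One bond forms, C1-C7. In the product C1-C5 and C9-C1 are drawn as single bonds, and the unpaired electron is drawn on C5.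

Now the forecast. The forecaster reasoned that the methyl radical was nearly neutral in polarity, and it concluded that electronic steering would be weak. The barrier should resemble that for addition to the unsubstituted parent ring. The substituents should ease it slightly, and the neighbouring ether group should hinder it slightly. The forecaster reasoned that joining two species into one would add an entropy penalty to the electronic barrier. The forecaster expected a clearly exothermic addition, and it inferred an early transition state with C1-C7 long.

I commit to that reading and turn to the energies. Counting starts at the isolated molecules, with gas-phase free energy (1 atm, 298 K, low modes after Grimme). OrbMol v2 (a neural network potential) gave energies and structures.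

The calculation shows a barrier that comes to 20.5 kcal/mol. The blind forecast of 17.5 kcal/mol for the barrier turned out 3.0 kcal/mol too low. The barrier comes from one initial conformer.

For the two sides of the step, I note a reaction energy that comes to -1.7 kcal/mol between the separated, relaxed molecules of both sides.

The ring bonds at the attacked carbon come next. I see C1-C5 measuring 1.39 Å at the path's reactant end and C9-C1 measuring 1.39 Å at the path's reactant end. Then I see C1-C5 measuring 1.42 Å in the transition structure and C9-C1 measuring 1.42 Å at the saddle. The third pair is C1-C5 measuring 1.50 Å at the product end of the path and C9-C1 measuring 1.50 Å at the product end.

The new bond is my final question. In the optimised structures I find C1-C7 at 1.55 Å at the product end of the path. I also find C1-C7 of length 2.17 Å in the transition state. The guess of 2.29 Å for C1-C7 came out 0.12 Å too long. The potential was trained to match ωB97M-V/def2-TZVPD. To match DFT on steps of this kind, the energy of the separated reactants was raised by four tenths of a kcal/mol.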